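Which bonds have to be made and broken in `C/[CH:1]=[N:2]/[C:7](=O)[CH2:9]O>>O[CH3:9].C[C-:1]=[N+:2]=[C:7]=O`? C9-H1 has to form, and C1-H1 and C9-C7 have to break. A class means here the same pattern of bonds that form, break or change their order, between the same elements; its members are steps of two public data sets, computed anew.

The reactant, `C/[CH:1]=[N:2]/[C:7](=O)[CH2:9]O`, is an open chain: an imine whose nitrogen carries an acyl group. Read along the chain with me. C1 carries a methyl group and the hydrogen H1, and a double bond joins it to N2. N2 has a single bond to C7. C7 is a carbonyl carbon: it holds a double bond to its oxygen and a single bond to C9. And C9? It is a methylene carbon with two hydrogens of its own and a hydroxyl group.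

Where does H1 have to go? It sits on C1 and has to end on C9, and N2 and C7 stand between those two carbons along the chain. At the saddle point, C1, N2, C7, C9 and H1 form a ring of five atoms.

What stands on the right of the arrow? Two molecules. One is methanol, `[CH3:9]O`: C9 keeps its hydroxyl group and its two hydrogens, and H1 is its new third hydrogen. The other is `C[C-:1]=[N+:2]=[C:7]=O`, a chain of C1, N2, C7 and oxygen. C1 bears the methyl group and a formal negative charge, and N2 bears a formal positive charge. C7-N2 rises to a double bond, and C7 keeps its double bond to oxygen, so C7 bears two double bonds and nothing else. C1-N2 is drawn as a double bond on both sides of the arrow.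

The geometries come from B3LYP-D3(BJ)/def2-SVP; the barriers, electronic energies in the gas phase, count from the minimum at the reactant end of the path. This step's barrier is 85.7 kcal/mol at B3LYP/def2-SVP and 85.3 kcal/mol at B3LYP-D3(BJ)/def2-SVP: it moves by -0.4 kcal/mol. In its class, 48 steps computed alike, the same change comes to -0.2 kcal/mol in the median and to between -0.7 kcal/mol and +0.2 kcal/mol in eight of ten: this step lies inside that span. Between B3LYP/def2-SVP and B3LYP-D3(BJ)/def2-SVP the class's median move is small, -0.2 kcal/mol: on a next step of this class computed alike it is the allowance that counts: 0.5 kcal/mol around the barrier at B3LYP/def2-SVP with the median added, as in eight of ten or more of these steps. This step's own sum, 85.5 kcal/mol, misses its barrier at B3LYP-D3(BJ)/def2-SVP by 0.2 kcal/mol: within the allowance; with nothing added the two barriers lie 0.4 kcal/mol apart; this step is itself among the 48 steps counted.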